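`C=C/[CH:1]=[CH:4]\[CH:7]=[CH:2]/[CH2:6]c1ccccn1>>C=C[CH2:1]/[CH:4]=[CH:7]\[CH:2]=[CH:6]\c1ccccn1`

`C=C/[CH:1]=[CH:4]\[CH:7]=[CH:2]/[CH2:6]C1CCC1>>C=C[CH2:1]/[CH:4]=[CH:7]\[CH:2]=[CH:6]\C1CCC1`

Taken from left to right as drawn, each of the two reactions is a [1,5]-sigmatropic hydrogen shift.

Both members share one open chain of seven carbons, and its atoms run in the same order: a vinyl end, then C1, C4, C7, C2 and C6. On the left-hand side of each reaction stands that chain with double bonds between C1 and C4 and between C7 and C2, and with H6 on C6. On the right-hand side stands an isomer built on the same chain. The right-hand side has a new bond, H6-C1, and H6-C6 is lost. C6-C2 rises to a double bond, C7-C4 rises to a double bond, C2-C7 drops to a single bond, and C4-C1 drops to a single bond.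

The one group that differs stands on C6: a 2-pyridyl group in the 2-pyridyl member, a cyclobutyl group in the cyclobutyl member. On the left-hand side it sits directly on the carbon that holds H6. On the right-hand side it sits on that same carbon, now one end of the double bond to C2. The 2-pyridyl group is a six-membered ring with one nitrogen, attached through the ring carbon beside that nitrogen. The cyclobutyl group is a four-membered ring of carbons, attached through one of them.

The four reaction energies are electronic energies, computed for the gas phase; one definition serves both members: right-hand side less left-hand side, taken between the reactant and the product, each at its lowest located minimum; the four numbers rest on the structures optimised at B3LYP-D3(BJ)/def2-SVP; a difference of 1.0 kcal/mol or less is too close to call; above that, the lower reaction energy is the more negative or less positive one.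

At B3LYP-D3(BJ)/def2-SVP, -0.1 kcal/mol is computed as the reaction energy of the 2-pyridyl member, 4.9 kcal/mol as that of the cyclobutyl member, so that the 2-pyridyl member lies 5.0 kcal/mol lower.

The 2-pyridyl member's reaction energy at ωB97M-V/def2-TZVP amounts to -0.6 kcal/mol, the cyclobutyl member's to 2.6 kcal/mol; the two differ by 3.2 kcal/mol, with the 2-pyridyl member the lower.

The difference, the cyclobutyl member's reaction energy less the 2-pyridyl member's, is what a formal exchange would cost or give: the cyclobutyl member's reaction forwards together with the 2-pyridyl member's backwards.

Between B3LYP-D3(BJ)/def2-SVP and ωB97M-V/def2-TZVP the shifts in reaction energy are -0.5 kcal/mol for the 2-pyridyl member, -2.3 kcal/mol for the cyclobutyl member; the difference between the two changes by 1.8 kcal/mol, from +5.0 kcal/mol to +3.2 kcal/mol.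

From 139 reactions of this class 243 pairs were formed and counted: one reaction energy shifts by 1.9 kcal/mol and a pair's difference by 0.7 kcal/mol (median sizes); in eight pairs out of ten the difference changes by 1.9 kcal/mol at most; ranking is possible at B3LYP-D3(BJ)/def2-SVP for 143 pairs: at ωB97M-V/def2-TZVP the ranking comes out the same in 106, opposite in none, too close to call in 37; this pair is one of the pairs counted for the class.

If a further pair from the class is to be judged, the difference at B3LYP-D3(BJ)/def2-SVP serves as the estimate at ωB97M-V/def2-TZVP, to within 1.9 kcal/mol eight times out of ten; the lower member stays the lower in 106 of 143 pairs that can be ranked; one reaction energy alone shifts by 1.9 kcal/mol in the median, at least double the 0.7 kcal/mol of a difference; what is measured is the change of level, not the error of either level.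

This pair's own difference changes by 1.8 kcal/mol between the two settings, within the rule's 1.9 kcal/mol; and the 2-pyridyl member keeps the lower reaction energy from B3LYP-D3(BJ)/def2-SVP to ωB97M-V/def2-TZVP.

How often such an estimate holds was counted on some computed cases of the class; for further cases it may hold less often.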